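A: What does this step cost? Take it as drawn: `c1(F)c(c(ccc1)F)Cc1nc([nH:2][c:5](=[O:4])c1C)Nc1ccc(C#N)cc1.C[OH:6]>>c1(Cc2c(F)cccc2F)nc([n:2][c:5](c1C)[OH:4])Nc1ccc(cc1)C#N.C[OH:6]`.

B: Read it off the structures. What changes?

A: The step is a proton shift from a nitrogen to the oxygen of the carbonyl group beside it, with methanol carrying the proton. O4-H6 and H2-O6 form, N2-H2 and H6-O6 break, and C5-O4 turns into a single bond.

B: What sits around the reacting atoms?

A: N2 and C5 are neighbours in a six-membered ring, and O4 stands on C5. The other ring neighbour of C5 carries a methyl group. The other ring neighbour of N2 carries an amino nitrogen, joined to a benzene ring with a cyano group. Further round, a ring carbon holds a methylene group linked to a difluorophenyl ring. Methanol brings O6 and H6.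

B: O6 has to give up H6 and take up H2. Two questions, then. At the transition state, how far does each hydrogen stand from its two heavy atoms? And how much bond is there in each of the four contacts?

A: The reactant has N2-H2 at 1.02 Å at the path's start and H6-O6 measuring 0.98 Å at the reactant end. The saddle point shows O4-H6 at 1.27 Å and H2-O6 at 1.22 Å and N2-H2 at 1.27 Å and H6-O6 at 1.16 Å in the transition state.

B: And the bond orders, taking H2?

A: Note that bond orders are of Wiberg's kind, from GFN2-xTB. At H2 the calculation shows N2-H2 with a bond order of 0.44 at the saddle point and H2-O6 with a bond order of 0.44. At H6 the optimised structure shows O4-H6 with a bond order of 0.35 and H6-O6 with a bond order of 0.48.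

B: What of the carbonyl oxygen, O4, in its bond to C5?

A: The same saddle point carries C5-O4 with a bond order of 1.37.

B: Back to the opening question, then. How high is the climb?

A: For the energies, numbers mean gas-phase free energy (low modes treated after Grimme, 298 K, 1 atm), counted from the complex of the two partners. Both geometries and energies were taken from OrbMol v2, which is a neural network potential. The potential imitates ωB97M-V with def2-TZVPD. A small network taught on like steps at the potential's target DFT level adjusted the electronic energies and left the geometries unchanged. The step carries a 9.1 kcal/mol barrier. A single conformer and arrangement of the partners was followed, and a lower one is not ruled out.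

B: And where do the products lie?

A: For them the computation returns an energy of reaction of -1.5 kcal/mol between the minima at either end, the products lying together as one complex. Thermal terms stem from the uncorrected potential.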